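`O=[S:8]1(=O)[CH2:2][CH:4]=[CH:9][C@@H:1]1OC(F)(F)F>>O=[S:8]=O.FC(F)(F)O/[CH:1]=[CH:9]\[CH:4]=[CH2:2]`

`O=[S:8]1(=O)[CH2:2][CH:4]=[CH:9][C@@H:1]1c1cccc(F)c1>>O=[S:8]=O.Fc1cccc(/[CH:1]=[CH:9]\[CH:4]=[CH2:2])c1`

The pair shown is made of two reactions of a single class: each time, from left to right as drawn, a cheletropic loss of sulfur dioxide from a 3-sulfolene to a diene.

Single change between the two: the group on C1. The trifluoromethoxy member has a trifluoromethoxy group there, the 3-fluorophenyl member a 3-fluorophenyl group. Left-hand side, each time: one molecule, a five-membered ring holding a sulfur with two oxygens on it and one carbon-carbon double bond. Right-hand side, each time: two molecules, sulfur dioxide and an open-chain diene. The bond changes are the same in both members. C2-S8 breaks and C1-S8 breaks, so the ring is gone and S8 keeps its two oxygens alone. C2-C4 rises to a double bond and C9-C1 rises to a double bond, while C4-C9 drops to a single bond.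

Now the group. On the left it sits directly on C1, one of the two carbons bonded to S8, so on an atom whose bonds change. On the right it is still on C1, now the end carbon of the diene, and C2 at the other end is a bare methylene. In the trifluoromethoxy member the atom joined to C1 is the group's oxygen, with the three fluorines on the carbon beyond it. In the 3-fluorophenyl member that atom is a ring carbon, and the fluorine stands on the ring, away from the atoms whose bonds change.

Reaction energies are ranked with their signs, the more negative being the lower, and not ranked at 1.0 kcal/mol or less apart; both reaction energies are defined alike: the difference between the separate, relaxed molecules of the two sides, with the left-hand side subtracted; neither the level nor the medium changes: each number is a reaction energy at B3LYP-D3(BJ)/def2-SVP in the gas phase; structures are not part of the comparison: reactants and products are those of B3LYP-D3(BJ)/def2-SVP, and so are the harmonic frequencies; a molecule's zero-point-corrected energy takes in, beside the electronic energy, the energy that its harmonic vibrations keep at absolute zero.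

For the reaction energy in electronic energy the calculation returns 0.4 kcal/mol for the trifluoromethoxy member and 6.3 kcal/mol for the 3-fluorophenyl member: the trifluoromethoxy member is lower in reaction energy by 5.9 kcal/mol.

The trifluoromethoxy member has a reaction energy of -3.0 kcal/mol in the zero-point-corrected energy, the 3-fluorophenyl member one of 3.1 kcal/mol: the trifluoromethoxy member is lower in reaction energy by 6.1 kcal/mol.

The difference, the 3-fluorophenyl member's reaction energy less the trifluoromethoxy member's, is itself a reaction energy: that of a formal exchange, the 3-fluorophenyl member's reaction run forwards and the trifluoromethoxy member's run backwards.

Between electronic energy and the zero-point-corrected energy the shifts in reaction energy are -3.4 kcal/mol for the trifluoromethoxy member, -3.2 kcal/mol for the 3-fluorophenyl member; that takes the difference from +5.9 kcal/mol to +6.1 kcal/mol: a change of 0.2 kcal/mol.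

For 406 counted pairs from 286 reactions of the class, signs aside, the median is 3.5 kcal/mol for a reaction energy's shift and 0.2 kcal/mol for a difference's change, and 0.3 kcal/mol bounds the change in eight pairs out of ten; a lower member can be named in electronic energy in 299 pairs: in the zero-point-corrected energy the same member is lower in 292, the other in none, and the call is too close in 7; the pairs counted for the class include this pair.

For one more pair from the class, take the difference in the zero-point-corrected energy to be its value in electronic energy: within 0.3 kcal/mol of that value eight times out of ten; of the 299 ranked pairs the ranking survives in 292; single reaction energies are shifted at least twice as much, 3.5 kcal/mol against 0.2 kcal/mol in the median; the accuracy of the harmonic treatment is not what these counts test.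

Carried over unchanged, this pair's difference would be off by 0.2 kcal/mol, within the 0.3 kcal/mol allowed; the trifluoromethoxy member stays the lower member, in electronic energy and in the zero-point-corrected energy.

How often such an estimate holds was counted on some computed cases of the class; for further cases it may hold less often.

On the same geometries the more reliable ωB97M-V/def2-TZVP gives electronic reaction energies of +10.5 kcal/mol for the trifluoromethoxy member and +15.9 kcal/mol for the 3-fluorophenyl member. With zero-point energy that makes +7.1 kcal/mol for the trifluoromethoxy member, which is uphill, not downhill.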